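`O=[N+]([O-])c1ccc([C:9]2=[C:1](Cl)[C:2](=[O:4])[C:5](=[O:8])[O:3]2)cc1`

The bonds to account for are O3-C5 and C5-C2, and both break in `O=[N+]([O-])c1ccc([C:9]2=[C:1](Cl)[C:2](=[O:4])[C:5](=[O:8])[O:3]2)cc1>>[O+:8]#[C-:5].O=[N+]([O-])c1ccc([C:9](=[O:3])[C:1](Cl)=[C:2]=[O:4])cc1`. No new bond forms between atoms that were apart. Everything else is a change of bond order among atoms that stay joined, and redrawing the molecule by hand shows each of these changes.

Start with the ring. The starting material is a five-membered ring made of C9, C1, C2, C5 and O3, and O3 is its one ring oxygen. C2 and C5 are neighbouring carbonyl carbons: C2 carries O4, and C5 carries O8. C1 carries the chlorine, C9 carries the para-nitrophenyl group, and a double bond joins C1 to C9.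

Now cut the ring. Both ring bonds at C5 break, so C5 leaves with O8 as carbon monoxide, `[C-:5]#[O+:8]`. C5-O8 rises to a triple bond in that small product. What remains is an open chain, `[O:4]=[C:2]=[C:1](Cl)[C:9](=[O:3])c1ccc([N+](=O)[O-])cc1`. O3 is now bonded to C9 alone, and O3-C9 rises to a double bond. C9 is a ketone carbon in this product, still bearing the para-nitrophenyl group. C1-C9 drops to a single bond, and C2-C1 rises to a double bond. The chain therefore ends in a ketene, with C1 still holding the chlorine and C2 still holding O4.

The para-nitrophenyl group stands outside the list of changing bonds, and so does the bond to chlorine. No second reagent enters this step: one molecule goes in, two come out, and the ring is gone. How high is the barrier for this break-up?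

No structure was relaxed in a solvent: each number there rests on single points at the gas-phase geometries and is set against the gas phase; energies are electronic, at B3LYP-D3(BJ)/def2-SVP, the barrier counted from the minimum at the reactant end of the path; 0.5 kcal/mol or less counts as about the same. The calculation assigns this ring opening a barrier of 34.1 kcal/mol in the gas phase. The conductor-like model raises the barrier by 2.7 kcal/mol in acetonitrile and raises it by 1.4 kcal/mol in toluene. SMD raises the barrier by 4.0 kcal/mol in acetonitrile and raises it by 2.5 kcal/mol in toluene. Between the conductor-like model and SMD the barrier differs most for acetonitrile: by 1.3 kcal/mol, SMD's being the higher. Charges are IAO charges. The labelled atoms are the ring atoms C9, C1, C2, C5 and O3 and the carbonyl oxygens O4 and O8 as drawn; at them O3-C5 and C5-C2 break, O3-C9 and C2-C1 rise to double bonds, C5-O8 rises to a triple bond, and C1-C9 drops to a single bond. At the transition state the labelled atoms bear about as much charge, signs aside, as at the reactant end of the path. Take 100 steps computed alike whose labelled atoms bear about as much charge, signs aside, at the transition state: acetonitrile in the conductor-like model lowers the barrier in 46 of them, leaves it about the same in 36 and raises it in 18; this step is among the 18 with the higher barrier; in SMD acetonitrile raises this step's barrier.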